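The step is `[Rh+2:3]<-1<-2<-3<-4(<-[cH]5[cH]1[cH]4[cH]3[cH-]52)([O:2]C(C)=[O:5])<-[n:1]1c(-c2oc3ccccc3[cH:6]2)oc(=O)c2cc(OC(=O)C)ccc21>>[Rh+2:3]<-1<-2<-3<-45(<-[n:1]6c(oc(=O)c7c6ccc(c7)OC(=O)C)-c6[c:6]5c5ccccc5o6)(<-[cH]5[cH]4[cH-]3[cH]2[cH]51)<-[O:2]=C(C)[OH:5]`. From the acetoxy group at the far end of the ligand, the path crosses a benzene ring fused to an oxazinone ring, whose ring nitrogen N1 is bonded to Rh3. The oxazinone carbon between N1 and the ring oxygen carries a benzofuran through the furan carbon next to the furan oxygen, and the neighbouring furan carbon C6 holds H6. An arrow in the drawing shows a ligand atom that lends electrons to the metal, and arrows from neighbouring carbons stand for one side-on hold. In the starting complex Rh3 holds cyclopentadienyl and acetate. O2 joins the acetate to Rh3, and O5 stands free of the metal. At the start C6 is within reach of Rh3, a contact that is not drawn. The step is a carbon-hydrogen cleavage at rhodium in which a bound carboxylate takes the hydrogen. As drawn, Rh3-C6 and H6-O5 form, and C6-H6 breaks. The energies and geometries come from the neural network potential OrbMol v2. Opening the carboxylate chelate comes before this step and is not in the barrier. This is a single step of the cycle, from a complex treated as formed. The system is a cation with one charge, computed without a counterion.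

A blind forecast, given the drawing, the kind of step and a note on the starting form and no number, began with the metal, which it took for a fairly electrophilic cationic half-sandwich rhodium held by the neutral ring nitrogen, with O5 of the singly bound acetate free to act as an internal base. The forecaster reasoned that the contact of C6 with Rh3 had already paid much of the cost of bringing the arene to the metal, and that the electron-rich benzofuran carbon would bond well to the cationic centre and acidify H6. What remained, it judged, was a short concerted proton shift through the ring of Rh3, O2, the acetate carbon, O5, H6 and C6, easy from a pre-bound arene but taxed by some strain in closing a metallacycle onto a fused heteroarene, and it settled on a modest barrier. For the end it weighed a strong rhodium-aryl bond, with acetic acid held through O2, against ring strain and the weak hold of a neutral acid, and it looked for mild exothermicity. At the saddle point it pictured the bond from Rh3 to C6 as almost formed and the bond from C6 to H6 clearly stretched, with the proton roughly midway.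

OrbMol v2 was fitted to ωB97M-V/def2-TZVPD, and a small network trained at this level on like steps corrected the electronic energies. Zero-point energy is not part of the electronic energies, while a hydrogen moves in this step. Gas-phase electronic energy is meant, counted from the starting minimum. The profile holds a climb of 8.8 kcal/mol to the saddle point. One initial conformer underlies the barrier. On the barrier the forecaster named 10.0 kcal/mol, which is 1.2 kcal/mol too high. The step ends 10.4 kcal/mol below its start. On end minus start the forecaster named -4.0 kcal/mol, which is 6.4 kcal/mol too high.

The geometry begins with the bond to the metal. At the start Rh3-C6 is 2.40 Å, at the saddle point 2.19 Å, at the end 2.02 Å. For Rh3-C6 at the saddle point the guess stood at 2.16 Å, 0.03 Å too short. The hydrogen comes next. C6-H6 is 1.08 Å at the start and 1.27 Å in the transition state. The guess for C6-H6 at the saddle, 1.36 Å, proved 0.09 Å too long. H6-O5 moves from 1.37 Å at the transition state to 0.98 Å at the end. At the transition state the angle C6-H6-O5 comes to 173°. The other contacts at the metal complete the picture. Rh3-N1 is 2.13 Å at all three points. At the transition state Rh3-O2 measures 2.07 Å; it is 2.03 Å at the start and 2.13 Å at the end. The angle O2-Rh3-C6 is 97° in the transition state.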